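Student: How does the diene `CC(C)=C(N)/C=C/N` close to a four-membered ring, and how high is the climb?

Tutor: Let us begin with what the drawing tells us, using the labelled reaction `C[C:3](C)=[C:7](N)/[CH:5]=[CH:1]/N>>C[C:3]1(C)[C:7](N)=[CH:5][CH:1]1N`. The reacting chain has four carbons: C3, C7, C5 and C1. C3 is one end of the chain and carries two methyl groups. Its neighbour C7 carries an amino group. C5 carries only a hydrogen. C1, the other end, carries a hydrogen and the second amino group. In the product the two ends are joined, so the chain has become a ring of four atoms. C3-C1 forms as a new single bond. C7-C3 drops to a single bond. C7-C5 rises to a double bond. C5-C1 drops to a single bond. The reacting atoms at the transition state make up that same ring of four.

What would one expect from the structures alone? A forecaster who saw no number reasoned that this is an electrocyclic closure of a four-carbon chain through a single transition state, and it expected no intermediate on the way. The forecaster argued that a small ring should lie above an open conjugated chain in energy, so the closing direction should carry a high barrier. It thought the methyl and amino groups would shift that barrier only a little, and it guessed a value somewhat below that of the unsubstituted chain. The forecaster inferred that the transition state would look like the closed ring, since it expected the closure to cost energy.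

Now we walk along the path, and two conventions come in here. On energies, unless something else is named, an energy here is an electronic energy at B3LYP-D3(BJ)/def2-SVP in the gas phase, and a barrier is counted from the minimum at the reactant end of the path. On the bonds, charges are IAO charges and bond orders are Wiberg bond orders in the IAO basis.

The thing to watch is the distance between the two chain ends. The calculation finds that 1% into the stretch of the path in which the bonds change, the electronic energy at B3LYP-D3(BJ)/def2-SVP in the gas phase stands at 16.1 kcal/mol above the minimum at the reactant end of the path; C3-C1 is 2.66 Å long (bond order 0.10).

Next, look at the same pair of atoms at the top of the profile, where 55% into that stretch the energy stands at 31.5 kcal/mol; C3-C1 is 2.21 Å long (bond order 0.45).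

Where on this stretch does the saddle point lie? According to the calculation, the transition state comes at 55% of the stretch of the path in which the bonds change. On its position: the blind forecast that the transition state would be late does not hold: judged by how far the bond changes have come, the transition state is central.

How high is the climb, then? The calculation gives a barrier of 31.5 kcal/mol in electronic energy above the minimum at the reactant end of the path at B3LYP-D3(BJ)/def2-SVP in the gas phase. On the same geometries the second method gives a barrier of 33.2 kcal/mol in electronic energy above the minimum at the reactant end of the path at ωB97M-V/def2-TZVP//B3LYP-D3(BJ)/def2-SVP in the gas phase. On the height: the blind forecast of 38.0 kcal/mol for the barrier in electronic energy above the minimum at the reactant end of the path at B3LYP-D3(BJ)/def2-SVP in the gas phase came out 6.5 kcal/mol too high.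

One question is left, the number of stages on the way from chain to ring. On that: the blind forecast that the path would run in one stage holds: the path runs in one stage.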